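Read the two reactants as drawn: `C[C:5]#[N:7]` and `O[CH2:2][CH:9](O)[OH:6]`. The nitrile carbon C5 bears a methyl group and is triply bonded to N7. In the triol, C9 bears two hydroxyl groups, one of them O6 with its hydrogen H6, and it is bonded to C2, a methylene carbon with a hydroxyl group of its own. The products are `O[CH:9]=[O:6]` and `C/[C-:5]=[NH+:7]\[CH2:2]O`. Setting the two sides next to each other, H6-N7 forms and C2-N7 forms, both at the one nitrogen, while O6-H6 breaks and C9-C2 breaks. The reacting atoms N7, C2, C9, O6 and H6 make up a ring of five at the saddle point. In the product C5 is drawn with a negative formal charge and N7 with a positive one.

What would one make of this from the structures alone? The forecaster reasoned that the charged product should be costly and that formic acid would repay only part of that. It reasoned that two new bonds to a single nitrogen in a small ring, plus cleavage of a carbon-carbon single bond, should make the barrier very high. The forecaster judged the nitrile nitrogen a weak base, so it expected H6 to stay mostly on O6, only slightly stretched. The forecaster thought that the hydroxyl group on C2 could stabilise a cation-like C2, and it expected C9-C2 to be strongly stretched and further along than O6-H6.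

The RGD1 data set reports no path followed from this saddle point at a DFT level; it assigned the saddle point to this reaction with a trained classifier. The saddle point and the energies are the set's: electronic energies at B3LYP-D3/TZVP in the gas phase, each side as the set optimised it, each molecule on its own. Ours, at B3LYP-D3(BJ)/def2-SVP on the set's geometries, are the bond orders (Wiberg, IAO basis) and the IAO charges.

The optimised saddle point has H6-N7 at 1.07 Å and C2-N7 at 2.35 Å and O6-H6 at 1.52 Å and C9-C2 at 2.41 Å at the transition state. For the proton's old bond, the forecast of 1.10 Å for O6-H6 came out 0.42 Å too short. The forecast of 2.20 Å for C9-C2 came out 0.21 Å too short.

How far has each bond come? By bond order, O6-H6 stands at 79% of its change in bond order, and C9-C2 stands at 71% of its change in bond order. Between these two breaking bonds, the blind forecast that C9-C2 would be further along than O6-H6 at the transition state has the bond orders leaning against it: they put O6-H6 ahead, though the lead is not wide enough on every measure for a firm call. At the nitrogen, H6-N7 stands at 79% of its change in bond order at the transition state, and C2-N7 stands at 27% of its change in bond order. At the transition state, C2-N7 is less advanced than H6-N7. On the carbon that changes partners, at the transition state, C9-C2 is further along than C2-N7. Over all four bonds, the saddle point is late.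

Now the energies. The calculation gives an 84.3 kcal/mol barrier above the separate reactants. On that height, the blind forecast of 88.0 kcal/mol for the barrier came out 3.7 kcal/mol too high. The two sides differ by a reaction energy of 39.8 kcal/mol. For the way back there is a reverse barrier above the separate products that comes to 44.4 kcal/mol.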